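What could the forecaster see? Only the drawn structures, the bonds that change, and the question asked. It had no energy, no geometry, no frequency. I put myself in the same seat and start with the reaction, `[H]/N=[C:6](\[C:5](=O)O)[C:7](=O)[N:2](N)N>>N=[C:6]=[C:7]=O.N[N:2](N)[C:5](=O)O`.

I read the reactant `[H]/N=[C:6](\[C:5](=O)O)[C:7](=O)[N:2](N)N`. C6 carries the imine nitrogen. On one side of C6 sits the carboxyl carbon C5, on the other the amide carbon C7. C7 is bonded to N2, and N2 bears two amino groups. Now the products. N2 ends up on C5, so N2-C5 forms. C5-C6 breaks. N2-C7 breaks. What remains of the middle is `N=[C:6]=[C:7]=O`, and the rest leaves as `N[N:2](N)[C:5](=O)O`. The reacting atoms N2, C7, C6 and C5 close a ring of four atoms at the transition state. That much is plain from the drawing.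

Next, the forecaster's reasoning. The forecaster pictured a cramped four-membered array with poor overlap for the lone pair on N2. It reasoned that two strong bonds are given up and that one new bond plus a cumulene would repay them poorly. The forecaster judged N2 to be a weak nucleophile, since its amino neighbours should pull electron density away. The barrier was therefore expected to be very high. The forecaster also argued that the geometry would force the new bond to be largely made before the old ones let go. N2-C5 should then already be short at the saddle point, while N2-C7 should be stretched yet still partly bonded. The forecaster concluded that the transition state would look like the products.

Now I go through the calculation, one item at a time. I start with geometry. At the start of the path the optimised structure has N2-C7 measuring 1.37 Å at the reactant end of the path and C5-C6 measuring 1.52 Å. I move to the saddle point and take the forming bond. There I find N2-C5 measuring 1.66 Å at the transition state. On this distance, the forecast of 1.85 Å for N2-C5 is 0.19 Å longer than the calculated value. The amide bond comes next, and the saddle point has N2-C7 measuring 1.63 Å. The forecast of 1.95 Å for N2-C7 is 0.32 Å longer than the calculated value. The third bond of the ring appears as C5-C6 measuring 2.11 Å. The structure is a true saddle point with a single imaginary frequency of 402i cm-1, and C5-C6 makes up 64% of the stretching of the three forming and breaking bonds in the imaginary mode.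

How high is it? One convention to fix beforehand: the level is ωB97M-V/def2-TZVP//B3LYP-D3(BJ)/def2-SVP in the gas phase and the energies are given in electronic energy, unless something else is named; a barrier is counted from the minimum at the reactant end of the path. The climb comes out as a barrier of 66.4 kcal/mol in electronic energy above the minimum at the reactant end of the path at ωB97M-V/def2-TZVP//B3LYP-D3(BJ)/def2-SVP in the gas phase. For the height, then, the blind forecast of 55.0 kcal/mol for the barrier in electronic energy above the minimum at the reactant end of the path at ωB97M-V/def2-TZVP//B3LYP-D3(BJ)/def2-SVP in the gas phase lies 11.4 kcal/mol under the calculated value.

Where along the path does the saddle point lie? I need bond orders for that, and charges are IAO charges and bond orders are Wiberg bond orders in the IAO basis, at B3LYP-D3(BJ)/def2-SVP. Bond by bond, N2-C5 has covered 62% of the way to its product bond order at the transition state, C5-C6 has covered 66% of the way to its product bond order and N2-C7 has covered 45% of the way to its product bond order. Across the set, the three forming and breaking bonds have made 58% of their change in bond order on average. As to the position, the blind forecast that the transition state would be late does not hold: this is a central transition state.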